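The bond that has to be made in `FC(F)(F)Oc1ccc([C:3]#[N+:6][CH-:4][CH:1]=[CH2:5])cc1>>FC(F)(F)Oc1ccc([C:3]2=[N:6][CH:4]=[CH:1][CH2:5]2)cc1` is C3-C5, and no bond is drawn as breaking. Along the way, C1-C5 drops to a single bond, C4-C1 rises to a double bond, and C3-N6 goes from triple to double as drawn. As drawn, from left to right, this step is a 1,5-electrocyclisation of a C-vinyl nitrile ylide. The reactant carries a formal plus charge on N6 and a formal minus charge on C4. C3 bears the aryl ring, whose trifluoromethoxy group stands at the para position. C4 and C1 each carry one hydrogen, and C5 is a methylene end. Closing C3-C5 joins the two ends of the chain C3, N6, C4, C1, C5. The product as drawn holds a five-membered ring with one nitrogen in it, and the aryl ring stays outside that ring as a substituent.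

How close have the two terminal carbons come at the saddle point? The optimised structure has a C3-C5 distance of 2.44 Å at the transition state, and the new bond ends up with a C3-C5 distance of 1.52 Å at the product end of the path. Charges are IAO charges and bond orders are Wiberg bond orders in the IAO basis, at B3LYP-D3(BJ)/def2-SVP. How much of the new bond exists at this point, and where do the bonds along the chain stand? The new link shows a C3-C5 bond order of 0.32 at the transition state, and C3-C5 has covered 25% of the way to its product bond order. The carbon part of the chain has a C1-C5 bond order of 1.58 and a C4-C1 bond order of 1.34. Around N6 stand a C3-N6 bond order of 1.85 and a C4-N6 bond order of 1.40. Where between reactant and product does this structure lie? This is an early transition state, and along the path the bonds change in one stage.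

Does charge move on the two carbons that close the ring? The calculation places -0.06 e on C3 at the reactant end of the path and 0.02 e on C3 at the transition state. For the methylene end the values are -0.31 e on C5 at the reactant end of the path and -0.32 e on C5 at the transition state.

How high is the climb to the saddle point, and where does the step end? What follows is electronic energy at ωB97X-D/def2-SVP on geometries from B3LYP-D3(BJ)/def2-SVP in the gas phase wherever nothing else is named, with each barrier counted from the minimum at the reactant end of the path. The ring closure has a barrier of 11.3 kcal/mol in electronic energy above the minimum at the reactant end of the path at ωB97X-D/def2-SVP//B3LYP-D3(BJ)/def2-SVP in the gas phase. The step ends with a reaction energy of -50.0 kcal/mol in electronic energy between the minima at the two ends of the path at ωB97X-D/def2-SVP//B3LYP-D3(BJ)/def2-SVP in the gas phase.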